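`COC[C:4]1(COC)[N:8]=[N:2][CH2:5][S:3]1`

Bonds to make and break, by label: C5-N2 and N8-C4 break, and no new bond forms between atoms that were apart, in `COC[C:4]1(COC)[N:8]=[N:2][CH2:5][S:3]1>>COC[C-:4](COC)[S+:3]=[CH2:5].[N:8]#[N:2]`.

The step drawn here, read from left to right, is a loss of dinitrogen from a 2,5-dihydro-1,3,4-thiadiazole to a reactive thiocarbonyl ylide, which goes on to a thiirane in the Barton-Kellogg olefination.

Notes on the reactant, `COC[C:4]1(COC)[N:8]=[N:2][CH2:5][S:3]1`: it is a ring of five atoms, running C4, N8, N2, C5, S3 and closing back onto C4. N8 and N2 share the one double bond of the ring, and neither nitrogen bears hydrogen. C4 is a quaternary carbon. Its ring neighbours are N8 and S3, and it carries two methoxymethyl groups. Each of these groups is joined to C4 by its methylene carbon, and its ether oxygen carries a methyl group. C5 is a ring methylene carbon with two hydrogens, bonded to N2 and S3. S3 is a ring sulfur with single bonds to C4 and C5. The reactant has no formal charges.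

With C5-N2 and N8-C4 gone, N2 and N8 are free of the ring as `[N:8]#[N:2]`, and N2-N8, drawn double in the ring, is now a triple bond. The other product, `[CH2:5]=[S+:3][C-:4](COC)COC`, is open-chain: C5-S3 rises to a double bond, S3 bears the formal positive charge, and C4, with three bonds, bears the formal negative charge.

B3LYP-D3(BJ)/def2-SVP for energies, geometries and harmonic frequencies alike, an ideal gas at 298.15 K and 1 atm; in this class one molecule passes through the saddle point, and barriers count from the reactant at its lowest located minimum. A free energy of activation holds more than the electronic barrier: the changes in zero-point energy and thermal enthalpy, and the entropy change times minus the temperature. A barrier of 26.4 kcal/mol in free energy stands beside this step's electronic barrier of 28.8 kcal/mol: the correction is -2.4 kcal/mol. By itself the entropy term is -0.2 kcal/mol: on one molecule's way to the saddle point, translation and nearly all rotation stay as they were. The class is counted over 36 steps: their median correction is -2.4 kcal/mol, and four in five of them fall between -3.5 kcal/mol and -1.8 kcal/mol; the step told here lies inside that range. The class's lesson for a further step: electronic barrier less 2.4 kcal/mol for the barrier in free energy; a margin of 1.1 kcal/mol covered at least four in five counted steps. 28.8 kcal/mol less 2.4 kcal/mol leaves 26.4 kcal/mol; computed: 26.4 kcal/mol; the gap, 0.0 kcal/mol, lies inside the margin.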